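The forecaster could see the two drawn reactants, the drawn product, the bonds that change, and the method and medium; it could see none of the numbers of the calculation. The reactants are `C/[CH:4]=[CH:8]\N` and `N[NH:6][CH:3]=O`, and the product is `C[C@@H:4]([C@@H:8](N)[CH:3]=O)[NH:6]N`. In the alkene partner, C4 bears the methyl group and C8 bears the amino group. In the other partner, N6 carries an amino group and is bonded to the formyl carbon C3. Between the reactants and the product, C8-C3 forms, C4-N6 forms and N6-C3 breaks, while C8-C4 drops to a single bond. The four reacting atoms C3, N6, C4 and C8 make up a ring of four atoms at the transition state.

The forecaster reasoned that a four-atom ring would give poor orbital overlap and should therefore be costly. It thought that the amino group on C8 would enrich C4 in electrons, while N6 was thought to be electron-rich as well. It reasoned that C8 would carry the positive end of the alkene and would have to meet an electrophilic C3. The forecaster concluded that the polarities would be mismatched, so that charge separation should help the transition state only weakly. The forecaster held that N6-C3 would be a strengthened amide bond, so that it should need marked stretching before C3 could accept C8. The barrier was therefore expected to be high. For the geometry, the forecaster expected C4-N6 to be still long at the transition state, and it expected N6-C3 to be stretched beyond its amide length without being severed. The forecaster judged that the product should be close in energy to the reactants, so that the transition state should be central.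

The geometry comes next. At the saddle point the calculation gives lengths of 1.82 Å for C8-C3 and 2.06 Å for C4-N6 and 1.55 Å for N6-C3 at the transition state. For what follows, by bond order is meant the Wiberg bond order in the IAO basis, by charge the IAO charge, at B3LYP-D3(BJ)/def2-SVP on the data set's geometries. The calculation gives a bond order of 0.56 for C8-C3 at the transition state, a bond order of 0.38 for C4-N6 and a bond order of 0.82 for N6-C3. The alkene bond is described by a bond order of 1.23 for C8-C4. On how far each bond has come: C8-C3 has made 60% of its change in bond order, and C4-N6 has made 39% of its change in bond order. For the amide bond, N6-C3 has made 38% of its change in bond order. Among the two new bonds, at the transition state, C8-C3 is further along than C4-N6. Over the whole ring, on average the three forming and breaking bonds stand at 46% of their change in bond order at the transition state. The charges found by the calculation are C3 with a charge of 0.26 e and N6 with a charge of -0.25 e on the one partner. On the alkene partner they are C4 with a charge of 0.05 e and C8 with a charge of -0.12 e.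

The question of height needs a convention: unless something else is named, an energy here is an electronic energy at B3LYP-D3/TZVP in the gas phase, and a barrier is counted from the separate reactants, each as the data set optimised it on its own. The energies are the RGD1 data set's own, at B3LYP-D3/TZVP; the set assigned the saddle point to this reaction with a trained classifier and reports no path followed from it at a DFT level; bond orders and charges are ours, at B3LYP-D3(BJ)/def2-SVP on the data set's geometries. For the forward direction the calculation gives a barrier of 55.9 kcal/mol in electronic energy at B3LYP-D3/TZVP in the gas phase (above the separate reactants, each as the data set optimised it on its own). The balance of the two sides comes out as a reaction energy of 3.6 kcal/mol in electronic energy at B3LYP-D3/TZVP in the gas phase (between the molecules of the two sides, each as the data set optimised it on its own). For the way back the calculation gives a reverse barrier of 52.4 kcal/mol in electronic energy at B3LYP-D3/TZVP in the gas phase (above the product as the data set optimised it on its own).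

The verdicts are taken item by item. On the height: the blind forecast of 46.0 kcal/mol for the barrier in electronic energy at B3LYP-D3/TZVP in the gas phase (above the separate reactants, each as the data set optimised it on its own) came out 9.9 kcal/mol too low. On the new carbon-nitrogen bond: the blind forecast of 1.97 Å for C4-N6 at the transition state came out 0.09 Å too short, which counts as a hit. On the amide bond: the forecast of 1.76 Å for N6-C3 came out 0.21 Å too long. On the place of the saddle point between the two sides: the blind forecast that the transition state would be central holds: the transition state is central.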